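As drawn, the step reads `n1nc(-c2ccc3ncccc3c2)oc1-c1ccc(cc1)C(=O)N/N=C/c1[c:2]c(OC[CH:7]=[CH2:4])cc(O)c1>>c1c(O)cc([c:2]2c1OC[C@@H:7]2[CH2:4])/C=N/NC(=O)c1ccc(cc1)-c1nnc(o1)-c1ccc2c(cccn2)c1`. C2 is a carbon of the benzene ring and carries the unpaired electron. It sits between two substituted ring carbons: one bears the allyloxy group, the other the hydrazone side chain. C7 is the inner alkene carbon of the allyl group, joined to the methylene group on the ether oxygen, and C4 is the terminal methylene carbon. The hydroxyl group stands para to C2.

What happens here is a closure of a five-membered ring by an aryl radical onto an allyl group.

Which bonds change? C7-C2 forms, and no drawn bond breaks. C4-C7 drops to a single bond. In the product the unpaired electron stands on C4, a methylene carbon attached to C7, and the ether oxygen belongs to a new ring fused to the benzene ring.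

How far apart are C7 and C2 at the saddle point, and how long is the alkene bond there? The optimised structure has a C7-C2 separation of 2.43 Å in the transition state and a C4-C7 distance of 1.33 Å at the saddle point. For comparison, the open allyl group shows a C4-C7 length of 1.33 Å at the start of the path. The closed ring shows C7-C2 measuring 1.52 Å at the path's end and a C4-C7 distance of 1.49 Å at the path's product end.

Now the energies: gas-phase electronic energy is meant, measured from the minimum on the reactant side. The source of both geometries and energies is a neural network potential, OrbMol v2.

How large is the barrier? The calculation yields a barrier of 1.5 kcal/mol. The path was followed from one starting conformer.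

And where does the step finish? It comes out with a -36.0 kcal/mol reaction energy from one end of the path to the other. The potential approximates ωB97M-V/def2-TZVPD.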